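`c1ccc([N+:3](=[CH2:2])[O-:1])cc1.CC/[CH:7]=[CH:5]/C=O>>CC[C@H:7]1[CH2:2][N:3](c2ccccc2)[O:1][C@@H:5]1C=O`

`C=CC[N+:3](=[CH2:2])[O-:1].CC/[CH:7]=[CH:5]/C=O>>C=CC[N:3]1[CH2:2][C@@H:7](CC)[C@H:5](C=O)[O:1]1`

Taken from left to right as drawn, each of the two reactions is a 1,3-dipolar cycloaddition of a nitrone to an alkene.

The phenyl member and the allyl member share the same alkene and the same nitrone core. The alkene has its double bond between C7 and C5, with an ethyl group on C7 and a formyl group on C5. In the nitrone core, a methylene carbon, C2, is double-bonded to N3, and N3 also carries O1. As drawn, N3 has a formal positive charge and O1 a formal negative one. Each left-hand side is therefore two separate molecules, and each right-hand side is one molecule with a ring of five atoms, running C2, N3, O1, C5, C7 and back to C2.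

Comparing the two sides of either reaction, two bonds form: C2-C7 and O1-C5. C2-N3 drops to a single bond, and C7-C5 drops to a single bond. The formal charges on N3 and O1 are gone on the right-hand side.

The one group that changes is the substituent on N3. In the phenyl member it is a benzene ring, joined to N3 through a ring carbon. In the allyl member it is a three-carbon chain, joined to N3 through its methylene end, with a double bond at its other end. On the left-hand side, this group sits directly on N3, an atom whose bonds change. On the right-hand side, it sits on the same atom, now a ring member, and stands outside the ring.

A difference of 1.0 kcal/mol or less is too close to call; above that, the lower reaction energy is the more negative or less positive one; right-hand side less left-hand side, taken between the separate, relaxed molecules of the two sides: that is either member's reaction energy; only the kind of energy changes; level and medium stay B3LYP-D3(BJ)/def2-SVP and the gas phase; structures are not part of the comparison: reactants and products are those of B3LYP-D3(BJ)/def2-SVP, and so are the harmonic frequencies; the conditions behind a free energy are an ideal gas at 1 atm for each molecule, and 298.15 K; both reactions join two molecules into one; the entropy lost with the free motion of two molecules enters only the free energy, with a plus sign. The reaction energies in electronic energy are -31.3 kcal/mol (the phenyl member) and -27.0 kcal/mol (the allyl member); the difference comes to 4.3 kcal/mol, and the lower value belongs to the phenyl member. In free energy the phenyl member shows a reaction energy of -14.4 kcal/mol, the allyl member one of -9.8 kcal/mol: a difference of 4.6 kcal/mol, and the phenyl member lies lower. The difference, the allyl member's reaction energy less the phenyl member's, is what a formal exchange would cost or give: the allyl member's reaction forwards together with the phenyl member's backwards. The shifts from electronic energy to free energy are +16.9 kcal/mol (the phenyl member) and +17.2 kcal/mol (the allyl member); the difference reads +4.3 kcal/mol in electronic energy and +4.6 kcal/mol in free energy and so changes by 0.3 kcal/mol. From 654 reactions of this class 542 pairs were formed and counted: the median shift of a reaction energy is 17.4 kcal/mol in size, the median change of a difference 0.5 kcal/mol; eight in ten differences change by 1.0 kcal/mol or less; 389 pairs can be ranked in electronic energy, and in free energy the ranking is unchanged in 361, reversed in none and lost, as too close, in 28; this pair was itself counted for the class. Looking ahead to the next pair of this class, the difference in electronic energy is kept as the estimate in free energy, with 1.0 kcal/mol either way covering eight cases out of ten; the ranking is kept in 361 of 389 ranked pairs; single reaction energies are shifted at least twice as much, 17.4 kcal/mol against 0.5 kcal/mol in the median; the accuracy of the harmonic treatment is not what these counts test. For this pair the rule is off by 0.3 kcal/mol, a miss within the 1.0 kcal/mol that covers eight pairs in ten; the phenyl member stays the lower member, in electronic energy and in free energy.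

How often such an estimate holds was counted on some computed cases of the class; for further cases it may hold less often.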